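The bonds that have to be made and broken are named by the atom labels of the reaction as drawn: `C[Si](C)(C)c1ccc[c:6]([C:9](=O)[N:8]=[N+:2]=[N-:5])c1>>C[Si](C)(C)c1ccc[c:6]([N:8]=[C:9]=O)c1.[N:2]#[N:5]`. As drawn, from left to right, this step is a Curtius rearrangement. The left side holds one molecule, `C[Si](C)(C)c1ccc[c:6]([C:9](=O)[N:8]=[N+:2]=[N-:5])c1`, an acyl azide built on a benzene ring. The ring carbon C6 carries the carbonyl carbon C9, and C9 carries N8, the inner atom of the three-nitrogen chain N8, N2, N5. In this chain N8 has a single bond to C9 and a double bond to N2, N2 bears a formal positive charge, and N5, the terminal atom, bears a formal negative charge. On the ring, a trimethylsilyl group stands meta to C6, with one ring carbon between its point of attachment and C6. The right side holds two molecules: the aryl isocyanate `C[Si](C)(C)c1ccc[c:6]([N:8]=[C:9]=O)c1` and dinitrogen `[N:2]#[N:5]`. The new bond on the product side is C6-N8, which joins the ring directly to nitrogen. Gone are C6-C9, the link between the ring and the carbonyl carbon, and N8-N2, the link between the inner nitrogen and the terminal pair. C9-N8 rises to a double bond, and C9 with its oxygen and N8 makes up the isocyanate group, attached to the ring through N8. N2-N5 rises to a triple bond, and this pair is the free dinitrogen, in which the drawing shows no formal charge on N2 or N5. Everything here is at B3LYP-D3(BJ)/def2-SVP in the gas phase, the geometries and harmonic frequencies too; in this class one molecule becomes two; both reaction energies are differences between the separate, relaxed molecules of the two sides, product side less reactant side; free energies are for ideal gases at 298.15 K, each species at 1 atm. For this step the calculation gives a reaction energy of -43.9 kcal/mol in electronic energy and of -56.7 kcal/mol in free energy: its correction is -12.8 kcal/mol. -10.9 kcal/mol is the entropy term by itself: splitting one molecule into two trades vibration for translation and rotation; zero-point energy and thermal enthalpy make up the other -1.9 kcal/mol of the correction. Over 8,144 computed steps of every class in which one molecule becomes two (up to 24 non-hydrogen atoms), the median of the corrections is -15.1 kcal/mol and four in five fall between -17.1 kcal/mol and -13.3 kcal/mol; without a class to go by, the estimate is the electronic reaction energy less 15.1 kcal/mol, give or take 2.0 kcal/mol. The margin is too narrow for some kinds of splitting, though, which take off about 18 kcal/mol. Within the class, over 224 counted steps, the correction has its median at -12.7 kcal/mol; -13.3 kcal/mol to -12.0 kcal/mol holds four of five; this step lies inside that range. Knowing the class sharpens the estimate: take 12.7 kcal/mol off the electronic reaction energy of a further step to reach the one in free energy, margin 0.7 kcal/mol (how far that range reaches from its median); the margins told here describe the correction's spread, not the reaction energy's accuracy. Worked on this step, the rule by the count of molecules gives -59.0 kcal/mol; computed: -56.7 kcal/mol; 2.3 kcal/mol apart, outside the count's margin of 2.0 kcal/mol. The class's rule yields -43.9 kcal/mol less 12.7 kcal/mol, that is -56.6 kcal/mol, and leaves 0.1 kcal/mol to the computed -56.7 kcal/mol: inside the class's margin of 0.7 kcal/mol; of the two the class's rule lands nearer. With the geometries unchanged, a better level, ωB97M-V/def2-TZVP, gives this step an electronic reaction energy of -53.0 kcal/mol.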